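In `C[C:7](=[CH2:4])[CH2:1][S@@:6](C)=[N:2]C(=O)c1ccc(Br)cc1>>C[C:7]([CH2:4][N:2](C(=O)c1ccc(Br)cc1)[S:6]C)=[CH2:1]`, the bond to be made is C4-N2 and the bond to be broken is C1-S6. As drawn, from left to right, this step is a [2,3] rearrangement of an allyl sulfilimine to an N-allyl sulfenamide. In the reactant, S6 carries three neighbours: a methyl group and the methylene carbon C1 by single bonds, and N2 by a double bond. The drawing fixes the configuration at this sulfur. N2 has two neighbours, S6 and the carbonyl carbon of a para-bromobenzoyl group. C1 is attached to C7, an alkene carbon that bears a methyl group and is joined by its double bond to the terminal methylene carbon C4. Read along the skeleton, the reacting atoms form an open chain of five: N2, S6, C1, C7, C4. The two ends of this chain, N2 and C4, are unbonded in the reactant. In the product, N2 is an amide nitrogen with three neighbours: S6, the carbonyl carbon and C4. S6 has two neighbours, N2 and its methyl group, and the drawing marks no configuration there. The sulfur-nitrogen bond, drawn double in the reactant, is drawn single in the product. C4-N2 forms, so C4 is a methylene carbon between N2 and C7. C1-S6 breaks, so C1 is the terminal methylene carbon of the product. C7-C1 rises to a double bond, and C4-C7 drops to a single bond. Reaction energies are differences between the reactant and the product, each at its lowest located minimum; the two levels differ in how the energy is computed, not in the structures: the geometries are those of B3LYP-D3(BJ)/def2-SVP; the energies are electronic, in the gas phase. From M06-2X/def2-TZVP to ωB97M-V/def2-TZVP this step's reaction energy goes from -16.7 kcal/mol to -16.0 kcal/mol: a shift of +0.7 kcal/mol. Among the 70 steps counted for this class, the shift has a median of +1.2 kcal/mol, eight of ten from +0.4 kcal/mol to +1.8 kcal/mol; this step, one of those counted, lies inside that span. As to a further step of the class, its reaction energy at M06-2X/def2-TZVP plus 1.2 kcal/mol stands for the one at ωB97M-V/def2-TZVP; 0.8 kcal/mol is the margin (how far that span reaches from its median); such a margin covers the move from one level to the other and says nothing of the error left at the second; in this class the margin exceeds half of the median shift (0.8 kcal/mol against 1.2 kcal/mol): eight of ten counted steps shift the same way, by anything from +0.4 kcal/mol to +1.8 kcal/mol, so the rule gives the direction rather than the size. On this step: -16.7 kcal/mol plus 1.2 kcal/mol gives -15.5 kcal/mol, against -16.0 kcal/mol at ωB97M-V/def2-TZVP, a gap of 0.5 kcal/mol, inside the margin; the rule aside, 0.7 kcal/mol separates the value at M06-2X/def2-TZVP from the value at ωB97M-V/def2-TZVP.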